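Given `CO[c:7]1[cH:1][cH:2]oc(=O)[cH:5]1.C[C:3]#[C:4]C(F)(F)F>>CO[C:7]1=[CH:1][C@H:2]2OC(=O)[C@@H:5]1[C:4](C(F)(F)F)=[C:3]2C`, which bonds are new on the product side, which are gone, and between which labelled atoms? As drawn, from left to right, this step is a Diels-Alder reaction of a 2-pyrone with an alkyne. On the left stand two molecules. The pyrone is a six-membered ring of five carbons and one oxygen, with a carbonyl group in the ring and a methoxy group on it. The carbonyl carbon stands next to C5, the ring oxygen is attached at C2, and each of these two reacting carbons carries one hydrogen. The methoxy group sits on C7, next to C5. The alkyne is a chain of four carbons: C3 bears a methyl group, C4 bears a trifluoromethyl group, and C4-C3 is the triple bond. On the right stands one molecule, a bicycle: a six-membered carbon ring spanned by an ester bridge of two atoms. Two bonds form. C5-C4 joins the carbon beside the carbonyl group to the carbon with the trifluoromethyl group, and C2-C3 joins the carbon with the ring oxygen to the carbon with the methyl group. As drawn, no bond is gone outright; existing bonds change their order. C4-C3 becomes a double bond. With the pyrone drawn in alternating bonds, C5-C7 drops to a single bond, C1-C2 drops to a single bond, and C7-C1 rises to a double bond. The new ring thus has two double bonds, one carrying the methoxy group at C7, the other carrying the methyl and trifluoromethyl groups at C3 and C4. C2 and C5 are the bridgehead carbons, each drawn as a stereocentre. Energies, geometries and harmonic frequencies alike come from B3LYP-D3(BJ)/def2-SVP, gas phase; each reaction energy is the difference between the separate, relaxed molecules of the two sides: what the product side has, less what the reactant side has; throughout this class two molecules become one. This step's reaction energy: -37.6 kcal/mol in electronic energy, -33.7 kcal/mol with zero-point energy; the correction is +3.9 kcal/mol. Zero-point energy is what vibrations hold even at absolute zero; where two molecules join, part of their translation and rotation turns into new vibrations, which add to the product side's zero-point energy. Whatever the class, over 22,029 computed steps in which two molecules become one, the largest with 28 non-hydrogen atoms, the corrections centre on a median of +4.5 kcal/mol, with four in five between +3.4 kcal/mol and +5.6 kcal/mol; without a class to go by, the estimate is the electronic reaction energy plus 4.5 kcal/mol, give or take 1.1 kcal/mol. That count is mostly of cycloadditions, though, and a whole class of any kind can lie outside its margin. The 389 steps counted for this class have their median correction at +4.1 kcal/mol, and four in five of the corrections lie between +3.7 kcal/mol and +4.6 kcal/mol; this step's own correction lies inside that range. The class's rule gives a further step's reaction energy with zero-point energy as its electronic reaction energy plus 4.1 kcal/mol, give or take 0.5 kcal/mol (how far that range reaches from its median); a margin here is on the correction alone, not on the reaction energy's own accuracy. For this step the count of molecules alone leads to -33.1 kcal/mol, the calculation to -33.7 kcal/mol: a gap of 0.6 kcal/mol, inside the count's margin of 1.1 kcal/mol. The class's rule yields -37.6 kcal/mol plus 4.1 kcal/mol, that is -33.5 kcal/mol, and leaves 0.2 kcal/mol to the computed -33.7 kcal/mol: inside the class's margin of 0.5 kcal/mol; the nearer estimate is the class's.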